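`CC(C)(c1cccc(C(F)(F)F)c1)[C:2]#[CH:7].Cl[B:9](Cl)[Cl:8]`

The drawn structures show the alkyne end C7 as a terminal carbon that carries one hydrogen. Its neighbour C2 is bonded to a saturated carbon bearing two methyl groups and a benzene ring, and that ring has a trifluoromethyl group in the meta position. The other reactant has a boron atom, B9, with three chlorine atoms on it, one of which is Cl8. The reaction is drawn as `CC(C)(c1cccc(C(F)(F)F)c1)[C:2]#[CH:7].Cl[B:9](Cl)[Cl:8]>>CC(C)(c1cccc(C(F)(F)F)c1)/[C:2](=[CH:7]/[Cl:8])[B:9](Cl)Cl`. The step drawn here, read from left to right, is a haloboration of an alkyne, boron and the halogen adding to one side over four centres. Two bonds form, C2-B9 and C7-Cl8, and one breaks, B9-Cl8, while C2-C7 is drawn triple on the left and double on the right. The two other chlorine atoms stay on B9, and the saturated carbon with its ring stays on C2. C7 keeps its hydrogen.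

The drawing fixes which bonds change, and it holds no energy. One saddle point lies between the two ends of the path, and its height can be quoted in several ways. How high is the barrier? From which zero is it counted, the separated molecules or the complex that they form? What becomes of the number when the structures stay fixed and the level of theory changes?

Unless the sentence names something else, read every energy as electronic energy at ωB97M-V/def2-TZVP on geometries from B3LYP-D3(BJ)/def2-SVP in the gas phase and every barrier as measured from the separated molecules. The calculation finds for this step a barrier of 18.8 kcal/mol at ωB97M-V/def2-TZVP//B3LYP-D3(BJ)/def2-SVP in the gas phase, in electronic energy, above the separated molecules. The two reactants also form a complex, and this minimum at the reactant end of the path offers a second zero. The same saddle point has a barrier of 25.0 kcal/mol at ωB97M-V/def2-TZVP//B3LYP-D3(BJ)/def2-SVP in the gas phase, in electronic energy, above the complex of the two partners. The distance between the two zeros can also be read at the level of the geometries. Counted from the complex of the two partners the barrier in electronic energy at B3LYP-D3(BJ)/def2-SVP in the gas phase is 9.1 kcal/mol higher than counted from the separated molecules. One caution: in a basis of this size each partner borrows the other's basis functions once the two are close, which lowers the complex and the transition state by a few kcal/mol against the separated molecules (basis-set superposition).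

The next variable is the level of theory, with the geometries held fixed. Level after level on the same structures (the saddle point and the minima on both sides, from B3LYP-D3(BJ)/def2-SVP), the barrier in electronic energy above the separated molecules in the gas phase reads 13.9 kcal/mol at B3LYP-D3(BJ)/def2-SVP, 15.7 kcal/mol at PBE0-D3(BJ)/def2-TZVP, 18.8 kcal/mol at ωB97X-D/6-311+G(d,p), 21.4 kcal/mol at ωB97X-D/def2-TZVP and 18.8 kcal/mol at ωB97M-V/def2-TZVP. Taken in turn, going from B3LYP-D3(BJ)/def2-SVP to PBE0-D3(BJ)/def2-TZVP//B3LYP-D3(BJ)/def2-SVP, in electronic energy in the gas phase, raises the barrier, counted from the separated molecules, by 1.8 kcal/mol. Next, going from B3LYP-D3(BJ)/def2-SVP to ωB97X-D/6-311+G(d,p)//B3LYP-D3(BJ)/def2-SVP, in electronic energy in the gas phase, raises the barrier, counted from the separated molecules, by 4.9 kcal/mol. Finally, going from B3LYP-D3(BJ)/def2-SVP to ωB97X-D/def2-TZVP//B3LYP-D3(BJ)/def2-SVP, in electronic energy in the gas phase, raises the barrier, counted from the separated molecules, by 7.5 kcal/mol.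

Where does the step lead? The product `CC(C)(/[C:2](=[CH:7]/[Cl:8])[B:9](Cl)Cl)c1cccc(C(F)(F)F)c1` carries B9 with its two remaining chlorine atoms on C2, and Cl8 on C7. The step has a reaction energy of -10.8 kcal/mol at B3LYP-D3(BJ)/def2-SVP in the gas phase, in electronic energy, between the minima at the two ends of the path. The same path has a reaction energy of -9.7 kcal/mol at ωB97M-V/def2-TZVP//B3LYP-D3(BJ)/def2-SVP in the gas phase, in electronic energy, between the minima at the two ends of the path.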